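At the reactant end of the path stand two species: `[NH3+]/C([O-])=C\F` and `O`. With labels on the reacting atoms, the reaction as drawn is `F/C=[C:1](\[NH3+:3])[O-:4].[OH2:5]>>F/C=[C:1](\[NH2:3])[OH:4].[OH2:5]`. As drawn, from left to right, this step is a proton transfer step of an addition of a nitrogen nucleophile to a heterocumulene (the proton moves in the zwitterion over one relay molecule).

In the labelled reactant, C1 carries three groups: a double bond to the carbon that bears fluorine, the nitrogen N3, and the oxygen O4. N3 holds a formal positive charge and three hydrogens, one of them H3. O4 holds a formal negative charge and no hydrogen. The second reactant is a water molecule, with O5 bound to H5 and to one further hydrogen. On the product side both formal charges are gone: N3 holds two hydrogens, O4 holds the former H5, and O5 holds the former H3 where it held H5. The fluorine and the carbon-carbon double bond are drawn alike on both sides. The drawing therefore has two bonds that form, H3-O5 and O4-H5, and two that break, H3-N3 and O5-H5.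

Two conventions apply to all that comes. By bond order is meant the Wiberg bond order in the IAO basis, by charge the IAO charge. Energies are given in electronic energy at B3LYP-D3(BJ)/ma-def2-SVP (with p functions on hydrogen) in a conductor-like polarizable continuum model of water, unless something else is named, and a barrier is counted from the complex of the two partners; the geometries were optimised in that medium too.

Where does the transition state lie? The transition state lies at 39% of the stretch of the path in which the bonds change. H3 is drawn on N3 on the left and on O5 on the right; H5 is drawn on O5 on the left and on O4 on the right. The four bonds at these two hydrogens are the ones to look at. At 39% of the stretch of the path in which the bonds change the electronic energy at B3LYP-D3(BJ)/ma-def2-SVP (with p functions on hydrogen) in a conductor-like polarizable continuum model of water is 9.4 kcal/mol above the complex of the two partners, with H3-O5 at 1.34 Å (bond order 0.34), O4-H5 at 1.15 Å (0.49), H3-N3 at 1.20 Å (0.55), O5-H5 at 1.28 Å (0.39). The calculation gives a barrier of 9.4 kcal/mol in electronic energy above the complex of the two partners at B3LYP-D3(BJ)/ma-def2-SVP (with p functions on hydrogen) in a conductor-like polarizable continuum model of water. Beside it stands a barrier of 10.2 kcal/mol in electronic energy above the complex of the two partners at ωB97M-V/def2-TZVP//B3LYP-D3(BJ)/ma-def2-SVP (with p functions on hydrogen) in a conductor-like polarizable continuum model of water.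

How far have the bond changes come at the transition state? Judged by how far the bond changes have come at the transition state, 46% on average (under 40% early, over 60% late), the transition state is central; the per cent of the stretch says where it lies on the way, which is another measure. How do the two bonds at H3 compare there? At the transition state, H3-O5 and H3-N3 are about equally far along. And do O4-H5 and O5-H5, the two bonds at H5, change together or one after the other? Along the path O4-H5 and O5-H5 change together. The path has a single stage.

Next, the bonds to look at are H3-N3 and O5-H5, the two drawn as breaking. At 77% of the stretch of the path in which the bonds change the electronic energy at B3LYP-D3(BJ)/ma-def2-SVP (with p functions on hydrogen) in a conductor-like polarizable continuum model of water is 2.3 kcal/mol below the complex of the two partners, with H3-O5 at 1.00 Å (bond order 0.72), O4-H5 at 1.00 Å (0.71), H3-N3 at 1.74 Å (0.15), O5-H5 at 1.64 Å (0.15). At 77% of that stretch the path is not yet at its end: the energy there lies 3.6 kcal/mol above the minimum at the product end of the path. The step as drawn has a reaction energy of -5.9 kcal/mol in electronic energy between the minima at the two ends of the path at B3LYP-D3(BJ)/ma-def2-SVP (with p functions on hydrogen) in a conductor-like polarizable continuum model of water.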